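Two bonds have to be made and one broken in this reaction: `CC(C)(c1ccccc1)[C:7]#[CH:2].C[S:4][OH:6]>>CC(C)(c1ccccc1)[C:7](=[CH2:2])[S@@:4](C)=[O:6]`. C2-H6 and C7-S4 form, and O6-H6 breaks. Read the left side of the arrow atom by atom. The alkyne carries its hydrogen on the end carbon, C2, and its inner carbon, C7, is joined to a quaternary carbon that bears two methyl groups and a phenyl ring. The partner is a short chain: a methyl group on S4, then O6, then H6 at the end. On the right side of the arrow, the former H6 stands on C2, which now carries two hydrogens, and S4 is bound to C7, with its methyl group and O6 still in place. C2-C7 is drawn triple on the left and double on the right, and S4-O6 single on the left and double on the right. The quaternary carbon and its phenyl ring take no part in the bonds drawn as changing. The step drawn here, read from left to right, is a syn addition of a sulfenic acid to an alkyne over five centres, giving the vinyl sulfoxide.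

Three things are open: where the transition state lies on the way, how high it stands, and how the two bonds at H6 run against each other. For the numbers that come, unless something else is named, barriers are counted from the complex of the two partners and given in electronic energy, in the gas phase, at B3LYP-D3(BJ)/def2-SVP. In the same way, by bond order is meant the Wiberg bond order in the IAO basis.

Watch H6, S4 and C7 along the computed path: at 2% of the stretch of the path in which the bonds change, the electronic energy at B3LYP-D3(BJ)/def2-SVP in the gas phase is 5.3 kcal/mol above the complex of the two partners, with C2-H6 at 1.91 Å (bond order 0.07), C7-S4 at 2.85 Å (0.06), O6-H6 at 0.98 Å (0.80). Where does the transition state lie? The transition state is reached at 56% of the stretch of the path in which the bonds change. How far have the bonds come there? Judged by how far the bond changes have come at the transition state, 41% on average (under 40% early, over 60% late), the transition state is central; the per cent of the stretch says where it lies on the way, which is another measure. How high is it? The calculation gives a 14.8 kcal/mol barrier at B3LYP-D3(BJ)/def2-SVP in the gas phase, in electronic energy, above the complex of the two partners. Beside it stands an 18.0 kcal/mol barrier at ωB97M-V/def2-TZVP//B3LYP-D3(BJ)/def2-SVP in the gas phase, in electronic energy, above the complex of the two partners.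

Which of the two bonds at H6, O6-H6 or C2-H6, has come further at that point? At the transition state, O6-H6 and C2-H6 are about equally far along. Do these two change one after the other, or together? Along the path O6-H6 and C2-H6 change together. Where does each of the three bonds pass the middle of its change? C2-H6 has made half of its change by 59% of the stretch of the path in which the bonds change; C7-S4 has made half of its change by 57% of that stretch; O6-H6 has made half of its change by 58% of that stretch. Along the path the bonds change in one stage.

On the other side of the transition state, H6, S4 and C7 are again the atoms to look at in the calculation: at 95% of the stretch of the path in which the bonds change, the electronic energy at B3LYP-D3(BJ)/def2-SVP in the gas phase is 8.6 kcal/mol below the complex of the two partners, with C2-H6 at 1.10 Å (bond order 0.88), C7-S4 at 2.06 Å (0.74), O6-H6 at 1.92 Å (0.06). At 95% of that stretch the path is not yet at its end: the energy there lies 7.5 kcal/mol above the minimum at the product end of the path. The step as drawn comes out with a reaction energy of -16.1 kcal/mol at B3LYP-D3(BJ)/def2-SVP in the gas phase, in electronic energy, between the minima at the two ends of the path.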